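Which bonds have to be made and broken to get from left to right in `O=[C:6]([CH:7]=[N+:9]=[N-:8])[CH2:3]CF>>[N:8]#[N:9].O=[C:6]=[CH:7][CH2:3]CF`?

As drawn, from left to right, this step is a Wolff rearrangement.

Take the bonds one at a time. C3-C6 breaks: C3 is a methylene carbon, and in the reactant it is bonded to the carbonyl carbon C6. C3-C7 forms: the same methylene carbon ends up on C7, the neighbour of C6. C7-N9 breaks as well, and this is the bond that joins the two nitrogens to the carbon skeleton. So two bonds break and one forms.

Now look at what sits at these atoms in the reactant, which is one neutral molecule, a diazo ketone. C6 carries the oxygen of the carbonyl group and has two carbon neighbours, C3 and C7. C7 bears one hydrogen and is drawn doubly bound to N9. N9 bears the formal positive charge, and N8, at the end of the chain, bears the formal negative charge. C3 bears two hydrogens and a further methylene carbon, and that carbon carries the fluorine. This fluoroethyl chain stays intact through the step, with C3 as its point of attachment.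

Two more bonds change as drawn, and they give the two neutral products. N9-N8, drawn double in the reactant, is the triple bond of dinitrogen, and neither nitrogen bears a formal charge any more. C6-C7 rises to a double bond, which makes the second product a ketene: C6 now has two neighbours, the oxygen and C7, and C7 bears its hydrogen and C3.

Both barriers count from the reactant at its lowest located minimum, at B3LYP-D3(BJ)/def2-SVP, with geometries and harmonic frequencies of that level, as an ideal gas at 298.15 K and 1 atm; in this class one molecule passes through the saddle point.

The Gibbs free energy of activation is the electronic barrier plus the changes in zero-point energy and thermal enthalpy, plus the entropy term, which is minus the temperature times the change in entropy.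

A correction of -5.5 kcal/mol leads from 44.6 kcal/mol in electronic energy to 39.1 kcal/mol in free energy.

The entropy term alone comes to -2.5 kcal/mol: a single molecule keeps its translation and nearly all its rotation on the way to the saddle point.

104 reactions of the class are counted: their median correction is -4.9 kcal/mol, and four of five run from -5.6 kcal/mol to -3.6 kcal/mol; here it lies inside that range.

Among these reactions a correction of -4.9 kcal/mol brought the electronic barrier to the one in free energy, within a margin of 1.3 kcal/mol, in at least four cases in five.

What the median correction gives here, 39.7 kcal/mol, misses the computed 39.1 kcal/mol by 0.6 kcal/mol: inside the margin. With the geometries unchanged, a better level, ωB97M-V/def2-TZVP, gives this step an electronic barrier of 33.2 kcal/mol.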